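`O=C([C:8]1=[CH:9]CCC1)C(F)(F)F` is a cyclopentene with a single substituent: on one of its two alkene carbons sits a carbonyl group, and the carbonyl carbon carries a trifluoromethyl group. That substituted alkene carbon is C8. The other end of the double bond, C9, carries one hydrogen and otherwise only its ring neighbour. C8 has three carbon neighbours; C9 has two carbon neighbours and the hydrogen.

The second molecule, `[CH:2]#[N+:5][NH-:6]`, is a row of three heavy atoms. C2 at one end carries a hydrogen and a triple bond to N5. N5 in the middle carries the formal positive charge. N6 at the other end carries a hydrogen and the formal negative charge. No further group sits on either end of the row.

The step as drawn is `[CH:2]#[N+:5][NH-:6].O=C(C(F)(F)F)[C:8]1=[CH:9]CCC1>>O=C(C(F)(F)F)[C@@:8]12CCC[C@@H:9]1[NH:6][N:5]=[CH:2]2`.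

The step drawn here, read from left to right, is a 1,3-dipolar cycloaddition of a nitrile imine to an alkene.

Reading across the arrow, C2 binds to C8 and N6 binds to C9. C2-C8 and N6-C9 are the two bonds that form, C8-C9 drops to a single bond, and C2-N5 drops from a triple to a double bond. The new ring runs through C2, N5, N6, C9 and C8, and it shares C8 and C9 with the old carbocycle. In the drawn product C8 has four carbon neighbours, one of them the carbonyl carbon, while C9 has N6 as a neighbour and still carries its hydrogen.

Energies and bond orders come in now. Unless the sentence names something else, read every energy as electronic energy at B3LYP-D3(BJ)/def2-SVP in the gas phase and every barrier as measured from the complex of the two partners. Bond orders are Wiberg bond orders in the IAO basis.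

Where does the transition state lie? The transition state comes at 33% of the stretch of the path in which the bonds change. The atoms to look at there are C2, C8, N6 and C9. 33% into the stretch of the path in which the bonds change, the electronic energy at B3LYP-D3(BJ)/def2-SVP in the gas phase stands at 7.0 kcal/mol above the complex of the two partners; C2-C8 is 2.42 Å long (bond order 0.19), N6-C9 is 2.23 Å long (0.29).

How far have the two forming bonds come at that point? At the transition state the two forming bonds stand, on average, at 24% of their change in bond order; under 40% counts as early and over 60% as late, so it is early; the per cent of the stretch measures something else, the place on the way. The carbonyl group on C8 is s-trans at the transition state, with its oxygen on the side of its bond to C8 away from the double bond C8-C9.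

How high is the climb? The calculation gives a barrier of 7.0 kcal/mol at B3LYP-D3(BJ)/def2-SVP in the gas phase, in electronic energy, above the complex of the two partners, beside a barrier of 8.3 kcal/mol at ωB97M-V/def2-TZVP//B3LYP-D3(BJ)/def2-SVP in the gas phase, in electronic energy, above the complex of the two partners.

The path runs in one stage.

Then C2-C8 and N6-C9 are the bonds to look at again. 97% into the stretch of the path in which the bonds change, the electronic energy at B3LYP-D3(BJ)/def2-SVP in the gas phase stands at 42.6 kcal/mol below the complex of the two partners; C2-C8 is 1.68 Å long (bond order 0.87), N6-C9 is 1.57 Å long (0.93).

The path goes on beyond the point at 97% of that stretch: the energy there is still 8.0 kcal/mol above the minimum at the product end of the path. The step as a whole has a -50.6 kcal/mol reaction energy at B3LYP-D3(BJ)/def2-SVP in the gas phase, in electronic energy, between the minima at the two ends of the path.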